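`C/[N:5]=[N+:3](\C)[N-:6]C(=O)C(F)(F)F.C/[CH:1]=[CH:2]\C>>C[N:5]1[N:3](C)[N:6](C(=O)C(F)(F)F)[C@H:2](C)[C@@H:1]1C`

`CC(=O)[N-:6]/[N+:3](C)=[N:5]/C.C/[CH:1]=[CH:2]\C>>CC(=O)[N:6]1[N:3](C)[N:5](C)[C@@H:1](C)[C@H:2]1C`

As drawn, from left to right, either reaction is a 1,3-dipolar cycloaddition of an azimine to an alkene.

One swap separates the two drawings: the trifluoroacetyl member has a trifluoroacetyl group on N6 where the acetyl member has an acetyl group, with three fluorines standing in place of three hydrogens. Everything else in the two drawings is the same.

Note to self on the azimine: its three nitrogens run N5, N3, N6 in a chain. N5 carries a methyl group and is double-bonded to N3. N3 carries a methyl group and the formal positive charge. N6 carries the formal negative charge and the acyl group. The partner in both members is one alkene: C1 double-bonded to C2, with a methyl group on each carbon, the two methyls drawn cis.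

Two bonds form, N5-C1 and N6-C2, and none breaks as drawn. N5-N3 drops to a single bond, and C1-C2 drops to a single bond.

Where the swap sits: N6 is one of the atoms that takes on a new bond, and the acyl group is attached directly to it through its carbonyl carbon. The fluorines or hydrogens are further off, on the carbon next to that carbonyl carbon.

Each product is a neutral, saturated ring of five atoms, three nitrogens and two carbons, running N5, N3, N6, C2, C1. Methyl groups stay on N5, N3, C1 and C2; N6 bears the trifluoroacetyl group in one product and the acetyl group in the other.

The numbers compared are electronic energies in the gas phase; the geometries come from B3LYP-D3(BJ)/def2-SVP for both levels; a gap is called only where it is larger than 1.0 kcal/mol; the two barriers have the same kind of zero: the separated molecules.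

The trifluoroacetyl member comes to a barrier of 5.8 kcal/mol at B3LYP-D3(BJ)/def2-SVP, the acetyl member to one of 8.2 kcal/mol; the trifluoroacetyl member's is the lower by 2.4 kcal/mol.

For the trifluoroacetyl member the barrier at B3LYP-D3(BJ)/def2-TZVP is 12.3 kcal/mol, for the acetyl member it is 13.7 kcal/mol, a gap of 1.4 kcal/mol with the trifluoroacetyl member as the lower.

With the change of level the trifluoroacetyl member's barrier moves by +6.5 kcal/mol and the acetyl member's by +5.5 kcal/mol; the gap, the acetyl member's barrier less the trifluoroacetyl member's, goes from +2.4 kcal/mol to +1.4 kcal/mol: a move of 1.0 kcal/mol.

Among 133 counted pairs that 124 reactions of the class form, the median size of a barrier's move is 6.3 kcal/mol, that of a gap's move 0.8 kcal/mol; 1.5 kcal/mol or less is the move of eight gaps in ten; where the gap is called at B3LYP-D3(BJ)/def2-SVP, in 78 pairs, the order holds at B3LYP-D3(BJ)/def2-TZVP in 55, turns in none and is too close to call in 23; the class's count takes in this pair too.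

If a further pair of this class is in question, the gap at B3LYP-D3(BJ)/def2-TZVP is usually found within 1.5 kcal/mol of the gap at B3LYP-D3(BJ)/def2-SVP; the barriers themselves move at least twice as far: 6.3 kcal/mol in the median against 0.8 kcal/mol; how true either level is lies outside these numbers.

For this pair the gap's move is 1.0 kcal/mol: within the 1.5 kcal/mol that covers eight cases of ten; the pair's order holds: the trifluoroacetyl member has the lower barrier at B3LYP-D3(BJ)/def2-SVP and at B3LYP-D3(BJ)/def2-TZVP.

How often such an estimate holds was counted on some computed cases of the class; for further cases it may hold less often.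

The members are compared by their endo transition states, and the exo ones are left out.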